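`COC[C:5](=[O:8])[C@H:4](C)[Si:9](C)(C)C`

In the reactant, C5 is a carbonyl carbon that carries O8 and a methoxymethyl group. Its neighbour C4 bears a hydrogen, a methyl group and Si9, and Si9 carries three methyl groups of its own. The reaction as drawn is `COC[C:5](=[O:8])[C@H:4](C)[Si:9](C)(C)C>>COC/[C:5]([O:8][Si:9](C)(C)C)=[CH:4]\C`. As drawn, from left to right, this step is a 1,3-shift of a silyl group from carbon to oxygen. Si9-C4 breaks and Si9-O8 forms. C4-C5 rises to a double bond, and C5-O8 drops to a single bond.

The forecaster pictured Si9 bridging C4 and O8 at the saddle point. It reasoned that silicon would tolerate this pentacoordinate-like geometry better than carbon. The forecaster reasoned that the bridged geometry at silicon and a partial charge separation would set the height of the barrier. The forecaster thought that a stronger silicon-oxygen bond in place of a silicon-carbon bond would supply the driving force. It expected the weaker alkene pi bond in place of the carbonyl pi bond to offset part of that gain, and it expected a downhill step overall.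

The height of the saddle point comes first. The level is ωB97M-V/def2-TZVP//B3LYP-D3(BJ)/def2-SVP in the gas phase and the energies are given in electronic energy, unless something else is named; a barrier is counted from the reactant at its lowest located minimum. The calculation gives a barrier of 30.1 kcal/mol in electronic energy above the reactant at its lowest located minimum at ωB97M-V/def2-TZVP//B3LYP-D3(BJ)/def2-SVP in the gas phase. The blind forecast of 28.0 kcal/mol for the barrier in electronic energy above the reactant at its lowest located minimum at ωB97M-V/def2-TZVP//B3LYP-D3(BJ)/def2-SVP in the gas phase lies 2.1 kcal/mol under the calculated value.

The count can start elsewhere too. A second starting point is the minimum that the path itself reaches on the reactant side, and from there the same saddle point has a barrier of 25.9 kcal/mol in electronic energy above the minimum at the reactant end of the path at ωB97M-V/def2-TZVP//B3LYP-D3(BJ)/def2-SVP in the gas phase.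

The method is the next thing to vary. On the geometries optimised at B3LYP-D3(BJ)/def2-SVP, the saddle point's and those of the minima on both sides, the barrier in electronic energy above the reactant at its lowest located minimum in the gas phase comes to 33.5 kcal/mol at B3LYP-D3(BJ)/def2-SVP, 32.1 kcal/mol at M06-2X/6-31G(d), 30.7 kcal/mol at M06-2X/def2-TZVP, 34.6 kcal/mol at ωB97X-D/def2-SVP and 30.1 kcal/mol at ωB97M-V/def2-TZVP. Each method can then be set beside the one that produced the geometries. In the first comparison, set against B3LYP-D3(BJ)/def2-SVP, M06-2X/6-31G(d)//B3LYP-D3(BJ)/def2-SVP lowers the barrier, counted from the reactant at its lowest located minimum, by 1.4 kcal/mol, both in electronic energy in the gas phase. In the second, set against B3LYP-D3(BJ)/def2-SVP, M06-2X/def2-TZVP//B3LYP-D3(BJ)/def2-SVP lowers the barrier, counted from the reactant at its lowest located minimum, by 2.8 kcal/mol, both in electronic energy in the gas phase. The third comparison runs the other way: set against B3LYP-D3(BJ)/def2-SVP, ωB97X-D/def2-SVP//B3LYP-D3(BJ)/def2-SVP raises the barrier, counted from the reactant at its lowest located minimum, by 1.1 kcal/mol, both in electronic energy in the gas phase.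

A continuum around the molecule is the last variation. Going from the gas phase to a conductor-like polarizable continuum model of acetonitrile at B3LYP-D3(BJ)/def2-SVP, in electronic energy, moves the barrier, counted from the reactant at its lowest located minimum, by 0.8 kcal/mol, which counts as about the same, and going from the gas phase to the SMD (solvation model based on density) continuum model of acetonitrile at B3LYP-D3(BJ)/def2-SVP, in electronic energy, moves the barrier, counted from the reactant at its lowest located minimum, by 0.5 kcal/mol, which counts as about the same. Two further models complete the series. Going from the gas phase to a conductor-like polarizable continuum model of toluene at B3LYP-D3(BJ)/def2-SVP, in electronic energy, moves the barrier, counted from the reactant at its lowest located minimum, by 0.4 kcal/mol, which counts as about the same, and going from the gas phase to the SMD (solvation model based on density) continuum model of toluene at B3LYP-D3(BJ)/def2-SVP, in electronic energy, moves the barrier, counted from the reactant at its lowest located minimum, by 0.3 kcal/mol, which counts as about the same.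

What remains is where the step leads. The path closes with a reaction energy of -12.4 kcal/mol in electronic energy between the minima at the two ends of the path at ωB97M-V/def2-TZVP//B3LYP-D3(BJ)/def2-SVP in the gas phase. The same path also has a reaction energy of -11.1 kcal/mol in electronic energy between the minima at the two ends of the path at B3LYP-D3(BJ)/def2-SVP in the gas phase. A further count yields a reaction energy of -10.3 kcal/mol in electronic energy between the separate, relaxed molecules of the two sides at ωB97M-V/def2-TZVP//B3LYP-D3(BJ)/def2-SVP in the gas phase. The blind forecast of -14.0 kcal/mol for the reaction energy in electronic energy between the separate, relaxed molecules of the two sides at ωB97M-V/def2-TZVP//B3LYP-D3(BJ)/def2-SVP in the gas phase lies 3.7 kcal/mol under the calculated value.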